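Look at the two molecules as drawn before anything else. The first partner is `N[CH:5]=[O:2]`: C5 carries an amino group and one hydrogen of its own, and it is doubly bonded to O2. The second partner is `C[CH:8](O)[OH:9]`: C8 carries a methyl group, two hydroxyl groups and the hydrogen H8, and one of those hydroxyl oxygens is O9, which bears H9. What has to happen to reach `N[CH2:5][OH:2]` and `C[C:8](=[O:9])O`? Two hydrogens change partners. C5-H8 forms and H8-C8 breaks. O2-H9 forms and H9-O9 breaks. C5-O2 drops to a single bond, and C8-O9 rises to a double bond. Count the reacting atoms round, C5, O2, H9, O9, C8, H8, and you have a ring of six.

What would you expect from the structures alone? The forecaster reasoned that the hydroxyl groups and the methyl group on C8 push H8 off like a hydride. It thought that the amino group on C5 blunts the carbonyl carbon as a taker of that hydride, so the barrier should not be small. The forecaster pictured H9 as already shared between O9 and O2 in the complex. It reasoned that moving a proton between two oxygens costs little, so O2-H9 should develop before H9-O9 gives way. The forecaster inferred a path in two stages, with proton motion expected to fill the opening stage and the crossing of H8 expected to fill the closing one. The transition state, to the forecaster, should lie at a central point.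

Now walk along the path. Two conventions are needed beforehand: energies are given in electronic energy at B3LYP-D3(BJ)/def2-SVP in the gas phase, unless something else is named, and a barrier is counted from the complex of the two partners. Also, bond orders are Wiberg bond orders in the IAO basis and charges are IAO charges.

Where does the top of the path lie? The calculation places it plainly: the transition state comes at 61% of the stretch of the path in which the bonds change. Look at both hydrogens there, each between its old atom and its new one: 61% into the stretch of the path in which the bonds change, the electronic energy at B3LYP-D3(BJ)/def2-SVP in the gas phase stands at 44.3 kcal/mol above the complex of the two partners; C5-H8 is 1.38 Å long (bond order 0.44), O2-H9 is 1.14 Å long (0.49), H8-C8 is 1.34 Å long (0.47), H9-O9 is 1.26 Å long (0.38). On the position: the blind forecast that the transition state would be central holds: judged by how far the bond changes have come, the transition state is central.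

How do the two new bonds run relative to one another? According to the calculation, along the path O2-H9 and C5-H8 change together. For the two bonds being given up, along the path H9-O9 and H8-C8 change together. On the shape of the path: the blind forecast that the path would run in two stages does not hold: the path runs in one stage. On the sequence at the proton: the forecast that O2-H9 would change before H9-O9 along the path stays open: the calculation does not settle it.

Next, go to the product end and look at where H8 and H9 have settled, and at the distances back to C8 and O9: 98% into the stretch of the path in which the bonds change, the electronic energy at B3LYP-D3(BJ)/def2-SVP in the gas phase stands at 19.8 kcal/mol above the complex of the two partners; C5-H8 is 1.11 Å long (bond order 0.91), O2-H9 is 0.97 Å long (0.78), H8-C8 is 2.10 Å long (0.02), H9-O9 is 1.71 Å long (0.09).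

How high is the climb, then? The calculation gives a barrier in electronic energy above the complex of the two partners at B3LYP-D3(BJ)/def2-SVP in the gas phase that comes to 44.3 kcal/mol. Beside it, on the same geometries, stands a barrier in electronic energy above the complex of the two partners at ωB97M-V/def2-TZVP//B3LYP-D3(BJ)/def2-SVP in the gas phase that comes to 47.4 kcal/mol. On the height: the blind forecast of 30.0 kcal/mol for the barrier in electronic energy above the complex of the two partners at B3LYP-D3(BJ)/def2-SVP in the gas phase came out 14.3 kcal/mol too low.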